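`O=C(C(F)(F)F)/[CH:8]=[CH:7]/[CH2:2][N:9]=[N+:1]=[N-:6]`

How does the azide group get from C2 over to C8 in this molecule, and how high is the pass it crosses?

Good question, and the patient way to answer it is to begin at the reactant end of the path, with the molecule as drawn: `O=C(C(F)(F)F)/[CH:8]=[CH:7]/[CH2:2][N:9]=[N+:1]=[N-:6]`. Read it from the right. N6 is the terminal nitrogen of the azide chain, N1 is the central one, and N9 is the nitrogen bound to the methylene carbon C2. C2 is joined to C7, C7 is double-bonded to C8, and C8 carries the carbonyl group, whose carbon also bears the trifluoromethyl group.

Now set that beside the step as a whole: `O=C(C(F)(F)F)/[CH:8]=[CH:7]/[CH2:2][N:9]=[N+:1]=[N-:6]>>O=C(C(F)(F)F)[C@@H:8]([N:6]=[N+:1]=[N-:9])[CH:7]=[CH2:2]`. The step drawn here, read from left to right, is a [3,3]-sigmatropic shift of an allylic azide (Winstein rearrangement). Compare the two sides atom by atom. On the right, C8 is bound to N6, C2 is a methylene end double-bonded to C7, and N9 is the terminal nitrogen. So one bond forms, N6-C8, and one breaks, N9-C2. C2-C7 rises to a double bond, and C7-C8 drops to a single bond.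

Two conventions come next. What follows is electronic energy at B3LYP-D3(BJ)/def2-SVP in the gas phase wherever nothing else is named, with each barrier counted from the minimum at the reactant end of the path. Also, by bond order is meant the Wiberg bond order in the IAO basis, by charge the IAO charge.

Put your finger on N6 and C8, then on N9 and C2: at 3% of the stretch of the path in which the bonds change the electronic energy at B3LYP-D3(BJ)/def2-SVP in the gas phase is 10.2 kcal/mol above the minimum at the reactant end of the path, with N6-C8 at 2.62 Å (bond order 0.04), N9-C2 at 1.53 Å (0.88).

Where on the path does the transition state lie? The transition state comes at 55% of the stretch of the path in which the bonds change. The two forming and breaking bonds have made 55% of their change in bond order at the transition state, on average: by that measure (under 40% early, over 60% late) it is central; where it lies on the way, in per cent of the stretch, is another measure. Its shape is s-cis: the oxygen of the non-reacting carbonyl group on C8 stands on the same side of its bond to C8 as the double bond C7-C8.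

How high does that saddle point stand? The calculation finds a barrier in electronic energy above the minimum at the reactant end of the path at B3LYP-D3(BJ)/def2-SVP in the gas phase that comes to 27.7 kcal/mol. Beside that value stands a barrier in electronic energy above the minimum at the reactant end of the path at ωB97M-V/def2-TZVP//B3LYP-D3(BJ)/def2-SVP in the gas phase that comes to 30.6 kcal/mol.

Now go back to the two bonds you marked. Do N6-C8 and N9-C2 change together, or one after the other? Along the path N9-C2 changes before N6-C8. N9-C2 reaches half of its change at 40% of the stretch of the path in which the bonds change, and N6-C8 reaches half of its change at 63% of that stretch. Which of the two has come further at the transition state? At the transition state, N6-C8 is less advanced than N9-C2. The path runs in one stage.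

Look at the same two bonds once more, at N6 and C8 and at N9 and C2: at 97% of the stretch of the path in which the bonds change the electronic energy at B3LYP-D3(BJ)/def2-SVP in the gas phase is 15.5 kcal/mol above the minimum at the reactant end of the path, with N6-C8 at 1.55 Å (bond order 0.85), N9-C2 at 2.67 Å (0.04). At 97% of that stretch the path is not yet at its end: the energy there lies 7.6 kcal/mol above the minimum at the product end of the path. The step carries a reaction energy in electronic energy between the minima at the two ends of the path at B3LYP-D3(BJ)/def2-SVP in the gas phase that comes to 7.9 kcal/mol.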